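How high is the barrier for the addition of `O=C=CCl` to `O=Cc1ccc(F)cc1` at the level on which the geometries were found, and what do other levels give for the same saddle point?

The answer starts from the structures. In `O=[C:9]=[CH:5]Cl`, C5 carries a chlorine atom and a hydrogen and is double-bonded to C9, whose second double bond goes to the terminal oxygen. In `Fc1ccc([CH:6]=[O:4])cc1`, C6 carries a hydrogen and a benzene ring with fluorine para to it, and is double-bonded to O4. The reaction reads `O=[C:9]=[CH:5]Cl.Fc1ccc([CH:6]=[O:4])cc1>>O=[C:9]1[C@@H:5](Cl)[C@H:6](c2ccc(F)cc2)[O:4]1`. Two bonds form in the same step: C5-C6 and C9-O4. C5-C9 drops to a single bond, and C6-O4 drops to a single bond. The chlorine stays on C5, the ring stays on C6, and the terminal oxygen stays on C9. The product `O=C1O[C@@H](c2ccc(F)cc2)[C@@H]1Cl` has a four-membered ring holding one oxygen atom, with the second oxygen outside the ring as a carbonyl group.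

The saddle point of this step and the minima on both sides were optimised at B3LYP-D3(BJ)/def2-SVP in the gas phase. Every other level in this answer is a single point on those geometries. How high is the saddle point at the geometry's own level? What do the single points give for it? What reaction energy belongs to each level? And by how much does each single-point barrier differ from that of the geometry's own level?

What follows is electronic energy at B3LYP-D3(BJ)/def2-SVP in the gas phase wherever nothing else is named, with each barrier counted from the separated molecules. The saddle point of the step carries a barrier of 8.9 kcal/mol in electronic energy above the separated molecules at B3LYP-D3(BJ)/def2-SVP in the gas phase. The first single point gives a barrier of 13.2 kcal/mol in electronic energy above the separated molecules at B3LYP/def2-SVP//B3LYP-D3(BJ)/def2-SVP in the gas phase. The second yields a barrier of 11.2 kcal/mol in electronic energy above the separated molecules at B3LYP-D3(BJ)/def2-TZVP//B3LYP-D3(BJ)/def2-SVP in the gas phase. The third brings a barrier of 14.1 kcal/mol in electronic energy above the separated molecules at ωB97X-D/def2-SVP//B3LYP-D3(BJ)/def2-SVP in the gas phase.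

Now the product side of the step. For the closed ring, the calculation arrives at a reaction energy in electronic energy between the separate, relaxed molecules of the two sides at B3LYP-D3(BJ)/def2-SVP in the gas phase that comes to -32.3 kcal/mol. The first single point has a reaction energy in electronic energy between the separate, relaxed molecules of the two sides at B3LYP/def2-SVP//B3LYP-D3(BJ)/def2-SVP in the gas phase that comes to -27.1 kcal/mol. The second has a reaction energy in electronic energy between the separate, relaxed molecules of the two sides at B3LYP-D3(BJ)/def2-TZVP//B3LYP-D3(BJ)/def2-SVP in the gas phase that comes to -27.0 kcal/mol. The third has a reaction energy in electronic energy between the separate, relaxed molecules of the two sides at ωB97X-D/def2-SVP//B3LYP-D3(BJ)/def2-SVP in the gas phase that comes to -37.6 kcal/mol.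

What remains are the differences between the barriers, in the same sequence. For the first single point, set against B3LYP-D3(BJ)/def2-SVP, B3LYP/def2-SVP//B3LYP-D3(BJ)/def2-SVP raises the barrier, counted from the separated molecules, by 4.3 kcal/mol, both in electronic energy in the gas phase. For the second, set against B3LYP-D3(BJ)/def2-SVP, B3LYP-D3(BJ)/def2-TZVP//B3LYP-D3(BJ)/def2-SVP raises the barrier, counted from the separated molecules, by 2.3 kcal/mol, both in electronic energy in the gas phase. For the third, set against B3LYP-D3(BJ)/def2-SVP, ωB97X-D/def2-SVP//B3LYP-D3(BJ)/def2-SVP raises the barrier, counted from the separated molecules, by 5.2 kcal/mol, both in electronic energy in the gas phase. Outside that comparison, ωB97M-V/def2-TZVP, which benchmarks usually find more accurate, gives this step a barrier of 15.3 kcal/mol and a reaction energy of -34.1 kcal/mol on the same geometries.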